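`[Cl:9][C:6][Cl:5].COC(OC)[C:7]#[C:3]c1ccccc1>>COC(OC)[C:7]1=[C:3](c2ccccc2)[C:6]1([Cl:9])[Cl:5]`

`[Cl:9][C:6][Cl:5].Fc1c(F)c(F)c([C:7]#[C:3]c2ccccc2)c(F)c1F>>Fc1c(F)c(F)c([C:7]2=[C:3](c3ccccc3)[C:6]2([Cl:9])[Cl:5])c(F)c1F`

The pair shown is made of two reactions of a single class: from left to right as drawn, an addition of a singlet carbene to an alkyne (a cyclopropene forms) each time.

The dimethoxymethyl member and the pentafluorophenyl member start from the same reagent, dichlorocarbene, with C6 as its carbon and Cl5 and Cl9 as its two chlorines, and each uses an alkyne whose C3 carries a phenyl ring. The left-hand side of each reaction is two separate molecules: the carbene and the alkyne with its C7-C3 triple bond. The right-hand side is one molecule, a cyclopropene, with a ring of three carbons made up of C3, C6 and C7. In that ring, C6 holds both chlorines and C3 holds the phenyl ring. Two bonds form, C6-C7 and C6-C3, and neither is present on the left. The C7-C3 link is a triple bond on the left and a double bond in the ring, so one of its three bonds is gone.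

The one group swapped is the group on C7. In the dimethoxymethyl member, C7 is bonded to a carbon that carries two methoxy groups and a hydrogen. In the pentafluorophenyl member, C7 is bonded to a carbon of a benzene ring whose other five ring carbons each carry a fluorine. On the left-hand side this group stands directly on an alkyne carbon, and on the right-hand side directly on a ring carbon of the cyclopropene. Either way, it is bonded to an atom whose bonds change.

Right-hand side less left-hand side, taken between the separate, relaxed molecules of the two sides: that is either member's reaction energy; the same structures, optimised at B3LYP-D3(BJ)/def2-SVP, are used for both kinds of energy, and the harmonic frequencies come from that level; lower means more negative or less positive, and a lower member is named only where the two differ by more than 1.0 kcal/mol; neither the level nor the medium changes: each number is a reaction energy at B3LYP-D3(BJ)/def2-SVP in the gas phase; the zero-point-corrected energy of a molecule is its electronic energy together with what its harmonic vibrations hold at absolute zero.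

The dimethoxymethyl member has a reaction energy of -78.3 kcal/mol in electronic energy, the pentafluorophenyl member one of -75.8 kcal/mol, so that the dimethoxymethyl member lies 2.5 kcal/mol lower.

The reaction energies in the zero-point-corrected energy are -74.8 kcal/mol (the dimethoxymethyl member) and -72.4 kcal/mol (the pentafluorophenyl member): a difference of 2.4 kcal/mol, and the dimethoxymethyl member lies lower.

Run the pentafluorophenyl member's reaction forwards and the dimethoxymethyl member's backwards, on paper: the energy of that exchange is the pentafluorophenyl member's reaction energy less the dimethoxymethyl member's.

The dimethoxymethyl member's reaction energy shifts by +3.5 kcal/mol between electronic energy and the zero-point-corrected energy; the pentafluorophenyl member's shifts by +3.4 kcal/mol; the difference was +2.5 kcal/mol and becomes +2.4 kcal/mol: a change of 0.1 kcal/mol.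

In this class, where 177 pairs of 135 reactions are counted, 0.1 kcal/mol is the median size of a difference's change, 3.7 kcal/mol that of a reaction energy's shift; in eight pairs out of ten the change is 0.2 kcal/mol or less; ranking is possible in electronic energy for 79 pairs: in the zero-point-corrected energy the ranking comes out the same in 76, opposite in none, too close to call in 3; this pair is part of that count.

For a pair of the class that was not counted, take the difference as it stands in electronic energy and use that value in the zero-point-corrected energy: eight pairs out of ten stay within 0.2 kcal/mol; the lower member stays the lower in 76 of 79 pairs that can be ranked; single reaction energies are shifted at least twice as much, 3.7 kcal/mol against 0.1 kcal/mol in the median; whether the harmonic treatment is right in itself, these counts do not say.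

This pair's own difference changes by 0.1 kcal/mol between the two settings, within the rule's 0.2 kcal/mol; the ranking is the same both times: the dimethoxymethyl member lies lower in electronic energy and in the zero-point-corrected energy.

How often such an estimate holds was counted on some computed cases of the class; for further cases it may hold less often.

With the geometries unchanged, a better level, ωB97M-V/def2-TZVP, gives electronic reaction energies of -72.0 kcal/mol for the dimethoxymethyl member and -69.9 kcal/mol for the pentafluorophenyl member.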